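A: The forecaster's first thought on seeing `COC1(N)COC1` and `COC[C@]1(N)CO1` was of an exchange around four atoms. Here is the labelled reaction: `C[O:5][C:6]1(N)C[O:3][CH2:8]1>>C[O:5][CH2:8][C@:6]1(N)C[O:3]1`. The methoxy oxygen O5 sits on C6, which also bears the amino group. O3 is the ring oxygen, and C8 is a ring methylene.

B: What has to change, read off the drawings alone?

A: C6-O5 breaks and C8-O3 breaks. C8-O5 forms and C6-O3 forms. The four-membered ring of the starting ether becomes a three-membered ring, and the methoxy group ends up on a methylene outside that ring.

B: How did the forecaster argue from there?

A: The forecaster reasoned that the nitrogen lone pair would support C6 as the methoxy oxygen departs. It expected the breaking bond at C6 to be stretched already at the saddle point. The forecaster thought the freed methoxy oxygen would then attack C8 without any help from a neighbouring group. The new bond to C8 should therefore be somewhat longer than the breaking one, in the forecaster's view.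

B: And the position of the saddle point along the path?

A: The forecaster judged that the two rings would cost about the same and that one ether link would simply be traded for another. It expected a step with almost no net energy change, and it expected the saddle point to lie in the middle of the path.

B: The height?

A: The forecaster argued that a square exchange of single bonds should be costly because the orbitals would overlap poorly. It thought the amino group would take away part of that cost and not the whole of it.

B: Good. Geometry to start with. What does the reactant look like at the two bonds that must go?

A: The optimised minimum has C6-O5 measuring 1.42 Å at the reactant end of the path and C8-O3 measuring 1.43 Å.

B: And C6-O5 at the saddle point?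

A: There the calculation finds C6-O5 measuring 2.04 Å at the transition state. On this distance, the forecast of 2.05 Å for C6-O5 came out 0.01 Å too long, which counts as a hit.

B: Then the bond that O5 makes to the methylene carbon.

A: The same structure shows C8-O5 measuring 2.01 Å. The forecast of 2.15 Å for C8-O5 came out 0.14 Å too long, which counts as a hit.

B: What about the pair that involves O3?

A: The ring of four reacting atoms is completed by C6-O3 measuring 2.02 Å and C8-O3 measuring 1.97 Å.

B: Distances alone say little about bonding. How far has each bond come?

A: A convention is needed: by bond order is meant the Wiberg bond order in the IAO basis, by charge the IAO charge. For the breaking pair, C6-O5 stands at 70% of its change in bond order at the transition state, and C8-O3 stands at 54% of its change in bond order. For the forming pair, C8-O5 stands at 33% of its change in bond order, and C6-O3 stands at 17% of its change in bond order.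

B: Is there an order at C6 itself?

A: Along the path C6-O5 changes before C6-O3. As to the course as a whole, along the path the bonds change in one stage.

B: Do the oxygens change in charge?

A: O5 goes from a charge of -0.40 e on O5 at the reactant end of the path to a charge of -0.54 e on O5 at the transition state. O3 goes from a charge of -0.41 e on O3 at the reactant end of the path to a charge of -0.54 e on O3 at the transition state.

B: Averaged over all four bonds, where does the saddle point stand?

A: The four forming and breaking bonds have made 43% of their change in bond order on average. Regarding its place on the path, the blind forecast that the transition state would be central holds: the saddle point is central.

B: Now the energies. Under which convention?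

A: Throughout, the level is B3LYP-D3(BJ)/def2-SVP in the gas phase and the energies are given in electronic energy, unless something else is named; a barrier is counted from the minimum at the reactant end of the path. The two ends of the path are separated by a 1.3 kcal/mol reaction energy in electronic energy between the minima at the two ends of the path at B3LYP-D3(BJ)/def2-SVP in the gas phase.

B: Is the barrier available from other functionals on the same geometries?

A: Yes. One single-point evaluation yields an 84.0 kcal/mol barrier in electronic energy above the minimum at the reactant end of the path at M06-2X/def2-TZVP//B3LYP-D3(BJ)/def2-SVP in the gas phase. Another yields a 78.8 kcal/mol barrier in electronic energy above the minimum at the reactant end of the path at ωB97M-V/def2-TZVP//B3LYP-D3(BJ)/def2-SVP in the gas phase.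

B: And at the level of the geometry, the one the forecaster was asked about?

A: The climb comes out as a 72.7 kcal/mol barrier in electronic energy above the minimum at the reactant end of the path at B3LYP-D3(BJ)/def2-SVP in the gas phase. The blind forecast of 42.0 kcal/mol for the barrier in electronic energy above the minimum at the reactant end of the path at B3LYP-D3(BJ)/def2-SVP in the gas phase came out 30.7 kcal/mol too low.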